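Two bonds have to break in `CCOC(=O)[C:8]1=[CH:3][C@H:7]2CC[C@@H:5]1[C:6]2=[O:9]>>CCOC(=O)[C:8]1=[CH:5]CC[CH:7]=[CH:3]1.[C-:6]#[O+:9]`: C7-C6 and C5-C6. C6 leaves with O9, and C6-O9 goes from the double bond drawn on the left to the triple bond drawn on the right. In the ring, C3-C8 drops to a single bond, C7-C3 rises to a double bond and C8-C5 rises to a double bond. The ester group stays on C8 throughout. The organic product is a six-membered ring carrying that ester group.

The step drawn here, read from left to right, is a cheletropic loss of carbon monoxide from a cyclic ketone to a diene.

What is open? How high does the saddle point lie above the reactant? And how many different numbers can you correctly quote for that one saddle point?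

You need a convention before any number. What follows is electronic energy at ωB97M-V/def2-TZVP on geometries from B3LYP-D3(BJ)/def2-SVP in the gas phase wherever nothing else is named, with each barrier counted from the reactant at its lowest located minimum. Start from the bare electronic energy: the step has a barrier in electronic energy above the reactant at its lowest located minimum at ωB97M-V/def2-TZVP//B3LYP-D3(BJ)/def2-SVP in the gas phase that comes to 35.5 kcal/mol.

Now take the kinds of energy one at a time. What does zero-point energy do? The saddle point then has a barrier in electronic energy with zero-point energy above the reactant at its lowest located minimum at ωB97M-V/def2-TZVP//B3LYP-D3(BJ)/def2-SVP in the gas phase that comes to 33.0 kcal/mol. You can also read this correction on its own: going from electronic energy to electronic energy with zero-point energy at B3LYP-D3(BJ)/def2-SVP in the gas phase lowers the barrier, counted from the reactant at its lowest located minimum, by 2.5 kcal/mol.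

Next, enthalpy. Here you have a barrier in enthalpy above the reactant at its lowest located minimum at ωB97M-V/def2-TZVP//B3LYP-D3(BJ)/def2-SVP in the gas phase that comes to 33.5 kcal/mol. Read as a shift, going from electronic energy to enthalpy at B3LYP-D3(BJ)/def2-SVP in the gas phase lowers the barrier, counted from the reactant at its lowest located minimum, by 2.0 kcal/mol.

And free energy? With harmonic vibrations, you get a barrier in free energy (harmonic, 1 atm) above the reactant at its lowest located minimum at ωB97M-V/def2-TZVP//B3LYP-D3(BJ)/def2-SVP in the gas phase that comes to 32.4 kcal/mol. As a shift, going from electronic energy to free energy (harmonic, 1 atm) at B3LYP-D3(BJ)/def2-SVP in the gas phase lowers the barrier, counted from the reactant at its lowest located minimum, by 3.1 kcal/mol.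

The treatment of low modes after Grimme gives each vibration an entropy between that of a harmonic oscillator and that of a free rotor, closer to the rotor the softer the vibration, while zero-point energy and enthalpy stay harmonic. With this treatment, you find a barrier in free energy (low modes after Grimme, 1 atm) above the reactant at its lowest located minimum at ωB97M-V/def2-TZVP//B3LYP-D3(BJ)/def2-SVP in the gas phase that comes to 32.5 kcal/mol. Its shift reads like this: going from electronic energy to free energy (low modes after Grimme, 1 atm) at B3LYP-D3(BJ)/def2-SVP in the gas phase lowers the barrier, counted from the reactant at its lowest located minimum, by 2.9 kcal/mol.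

What about the standard state? Switch it, and the harmonic treatment gives a barrier in free energy (harmonic, 1 M) above the reactant at its lowest located minimum at ωB97M-V/def2-TZVP//B3LYP-D3(BJ)/def2-SVP in the gas phase that comes to 32.4 kcal/mol. The Grimme treatment gives a barrier in free energy (low modes after Grimme, 1 M) above the reactant at its lowest located minimum at ωB97M-V/def2-TZVP//B3LYP-D3(BJ)/def2-SVP in the gas phase that comes to 32.5 kcal/mol. As shifts, going from electronic energy to free energy (harmonic, 1 M) at B3LYP-D3(BJ)/def2-SVP in the gas phase lowers the barrier, counted from the reactant at its lowest located minimum, by 3.1 kcal/mol. Likewise, going from electronic energy to free energy (low modes after Grimme, 1 M) at B3LYP-D3(BJ)/def2-SVP in the gas phase lowers the barrier, counted from the reactant at its lowest located minimum, by 2.9 kcal/mol.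

Where does the step lead? The step has a reaction energy in electronic energy between the minima at the two ends of the path at ωB97M-V/def2-TZVP//B3LYP-D3(BJ)/def2-SVP in the gas phase that comes to 4.4 kcal/mol. The calculation also has a reaction energy in electronic energy between the minima at the two ends of the path at B3LYP-D3(BJ)/def2-SVP in the gas phase that comes to 5.7 kcal/mol.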